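Which groups stand at the reacting atoms in `C[n:6]1[n:5][n:9][c:2](-c2ccc(-c3ccc(F)cc3)cc2)[n:3]1>>C[N-:6][N+:3]#[C:2]c1ccc(-c2ccc(F)cc2)cc1.[N:5]#[N:9]`? N6 carries a methyl group. C2 carries a benzene ring that bears, para to C2, a second benzene ring with a fluorine para to the link between the two rings. N5, N9 and N3 carry no substituent.

The step drawn here, read from left to right, is a loss of dinitrogen from a 2-substituted tetrazole to a nitrile imine.

Which atoms make up the ring of the reactant? There are five: N6, N5, N9, C2 and N3 in that order, with N3 joined back to N6. Four of them are nitrogen and one is carbon. The ring neighbours of C2 are N9 and N3, and those of N6 are N5 and N3.

Which bonds break? Two do, C2-N9 and N6-N5, and no new bond between separate atoms is drawn. Breaking this pair takes N5 and N9 out of the ring as one unit.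

What do the products look like? N5 and N9 leave as dinitrogen, with N5-N9 drawn as a triple bond. The other product is an open chain: the methyl group on N6, then N3, then C2 with its biaryl group. C2-N3 is drawn as a triple bond in this chain. N3 bears a formal positive charge and N6 a formal negative charge, and the molecule as a whole is neutral.

The level is B3LYP-D3(BJ)/def2-SVP throughout, and the kind of energy is electronic; each barrier stands above the reactant at its lowest located minimum; the structures are the gas-phase ones throughout, and a solvent model is laid on them in single-point calculations. From the gas phase to a conductor-like polarizable continuum model of toluene this step's barrier goes from 44.0 kcal/mol to 45.8 kcal/mol, and the shift is +1.8 kcal/mol. In the class as counted, 274 steps, the shift of the barrier has +1.7 kcal/mol as its median and +0.6 kcal/mol to +2.0 kcal/mol as the span of eight in ten; this step belongs to those counted and lies within that span. If a further step of this class is in question, its barrier in the gas phase plus 1.7 kcal/mol stands for the one in the conductor-like model of toluene, in most cases within 1.1 kcal/mol, the span's greatest distance from the median; such a margin leaves the continuum model's own error aside; at 1.1 kcal/mol the margin is over half of the median's 1.7 kcal/mol: the rule says which way the barrier shifts rather than how far. For the step at hand, 44.0 kcal/mol plus 1.7 kcal/mol gives 45.7 kcal/mol; the barrier computed in the conductor-like model of toluene is 45.8 kcal/mol, and that leaves 0.1 kcal/mol, inside the margin; without the 1.7 kcal/mol of the rule the gap is 1.8 kcal/mol.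

How often such an estimate holds was counted on some computed cases of the class; for further cases it may hold less often.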